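I have one step to think through: `C[C:4](N)=[N+:7]=[CH-:6].C[CH2:5]C>>C[C:4](N)([N:7]=[CH2:6])[CH:5](C)C`. The forecaster thought this would be the insertion of a dipole into an unactivated carbon-hydrogen bond. I fix who is who before going on. Partner A is `[CH-:6]=[N+:7]=[C:4](C)N`, which bears C4, C6 and N7, and partner B is `C[CH2:5]C`, which bears H5 and C5.

I read the drawing. C4 bears a methyl group and an amino group and is doubly bonded to N7. N7 carries the formal positive charge and C6 the formal negative charge. C5 is the middle carbon of the three-carbon chain. The bonds C6-H5 and C4-C5 form, C5-H5 breaks, and C4-N7 drops to a single bond.

Back to the forecaster's reasoning. The forecaster reasoned that C6 would act as the hydrogen acceptor and C4 as the carbon acceptor. It pictured H5 passing to C6 while C4 reached for C5 in one cyclic transition state. The forecaster argued that the amino group on C4 would raise the cost of forming C4-C5. It reasoned that partner B would offer no activation, so the basicity of C6 would have to do the work on C5-H5. The forecaster concluded that the need to break this unpolarized bond would set the barrier. It expected C5-H5 to be clearly stretched while C4-C5 would stay long. The forecaster judged that strong exothermicity and a late hydrogen transfer would balance in a central transition state.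

Now the calculation, one item at a time. Height comes first. Energies are given in electronic energy at ωB97M-V/def2-TZVP//B3LYP-D3(BJ)/def2-SVP in the gas phase, unless something else is named, and a barrier is counted from the separated molecules. The calculation gives a barrier of 29.7 kcal/mol in electronic energy above the separated molecules at B3LYP-D3(BJ)/def2-SVP in the gas phase. Then comes a barrier of 35.3 kcal/mol in electronic energy above the separated molecules at ωB97M-V/def2-TZVP//B3LYP-D3(BJ)/def2-SVP in the gas phase. The blind forecast of 33.0 kcal/mol for the barrier in electronic energy above the separated molecules at ωB97M-V/def2-TZVP//B3LYP-D3(BJ)/def2-SVP in the gas phase was 2.3 kcal/mol too low.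

What does each partner pay to get into its shape? The electronic distortion energy of partner A at B3LYP-D3(BJ)/def2-SVP in the gas phase, 21.2 kcal/mol, is smaller than that of partner B, 40.0 kcal/mol. Their contact then brings an electronic interaction energy of -31.4 kcal/mol between the two distorted partners at the transition state at B3LYP-D3(BJ)/def2-SVP in the gas phase. The frontier orbitals are next. The gap from the HOMO of partner B to the LUMO of partner A at B3LYP-D3(BJ)/def2-SVP, 8.8 eV, is larger than the gap from the HOMO of partner A to the LUMO of partner B at B3LYP-D3(BJ)/def2-SVP, 6.3 eV.

Now the geometry, starting with the bond that H5 leaves. I see C5-H5 at 1.10 Å at the reactant end of the path and C5-H5 at 1.49 Å at the transition state. The forecast of 1.35 Å for C5-H5 was 0.14 Å too short.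

H5 lands on C6. The path passes through C6-H5 at 1.32 Å and reaches C6-H5 at 1.10 Å at the product end of the path.

The carbon-carbon bond remains. The optimised structures show C4-C5 at 1.57 Å and C4-C5 at 2.78 Å at the transition state. The forecast of 2.25 Å for C4-C5 was 0.53 Å too short.

Then the motion of the atoms. I find a single imaginary frequency of 1215i cm-1. C5-H5 makes up 56% of the stretching of the three forming and breaking bonds in the imaginary mode, and C6-H5 makes up 44% of the stretching of the three forming and breaking bonds in the imaginary mode. C4-C5 makes up 0% of the stretching of the three forming and breaking bonds in the imaginary mode.

I need one convention for the electrons. By bond order is meant the Wiberg bond order in the IAO basis, by charge the IAO charge, at B3LYP-D3(BJ)/def2-SVP. Partner A has given up 0.19 e of charge at the transition state, and partner B has taken up 0.19 e of charge at the transition state. I read a C6-H5 bond order of 0.55 at the transition state, a C5-H5 bond order of 0.39 and a C4-C5 bond order of 0.24. Beside them stands a C4-N7 bond order of 1.28.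

How far has each bond come? C6-H5 has covered 60% of the way to its product bond order, and C5-H5 has covered 58% of the way to its product bond order. C4-C5 has covered 25% of the way to its product bond order. On average the three forming and breaking bonds stand at 48% of their change in bond order. The blind forecast that the transition state would be central holds: this is a central transition state.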